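`c1ccc([C:1]#[N+:6][CH2-:3])cc1.FC(F)(F)C[C:8]#[CH:9]>>FC(F)(F)C[C:8]1=[CH:9][CH2:3][N:6]=[C:1]1c1ccccc1`

`c1ccc([C:1]#[N+:6][CH2-:3])cc1.COCC[C:8]#[CH:9]>>COCC[C:8]1=[CH:9][CH2:3][N:6]=[C:1]1c1ccccc1`

One class holds both reactions shown: taken from left to right as drawn, either one is a 1,3-dipolar cycloaddition of a nitrile ylide to an alkyne.

The two reactions differ in one group: the trifluoromethyl member carries a trifluoromethyl group where the methoxymethyl member carries a methoxymethyl group. On the left-hand side of each reaction stand two molecules. One is the nitrile ylide, in which C1 bears a phenyl group and is joined by a triple bond to N6, and N6 is joined to the methylene carbon C3; N6 has a formal positive charge and C3 a formal negative one. The other is a terminal alkyne with the triple bond C8-C9, a hydrogen on C9, and on C8 a methylene carbon that bears the changed group. The right-hand side of each reaction is one molecule with a five-membered ring of four carbons and one nitrogen. The ring atoms in sequence are C1, C8, C9, C3 and N6. Two bonds are new there, C1-C8 and C3-C9. C8-C9 is a double bond on that side, the carbon-nitrogen triple bond of the ylide stands as a double bond, and the formal charges are gone. No pair of atoms bonded on the left-hand side is parted on the right-hand side. The changed group lies further off than the atoms next to those whose bonds change: on both sides of each reaction, one methylene carbon separates it from C8.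

In the solvent model no structure is relaxed again: reactants and products stand as optimised in the gas phase; which member has the lower, that is the more negative, reaction energy is said only for differences above 1.0 kcal/mol; the four reaction energies are electronic energies, computed at B3LYP-D3(BJ)/def2-SVP; one definition serves both members: right-hand side less left-hand side, taken between the separate, relaxed molecules of the two sides.

In the gas phase the trifluoromethyl member shows a reaction energy of -92.9 kcal/mol, the methoxymethyl member one of -90.9 kcal/mol, so that the trifluoromethyl member lies 2.0 kcal/mol lower.

The trifluoromethyl member's reaction energy in a conductor-like polarizable continuum model of acetonitrile amounts to -91.8 kcal/mol, the methoxymethyl member's to -89.9 kcal/mol; the trifluoromethyl member's reaction energy is the lower of the two, by 1.9 kcal/mol.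

The methoxymethyl member's reaction energy less the trifluoromethyl member's equals the energy of an exchange on paper, in which the methoxymethyl member's reaction runs forwards and the trifluoromethyl member's backwards.

As the medium changes, the trifluoromethyl member's reaction energy shifts by +1.1 kcal/mol, the methoxymethyl member's by +1.0 kcal/mol: the difference goes from +2.0 kcal/mol to +1.9 kcal/mol, a change of 0.1 kcal/mol.

The count for this class covers 175 pairs built from 187 reactions: a pair's difference changes by a median of 0.3 kcal/mol, against 1.0 kcal/mol for a reaction energy alone, both as sizes; in eight pairs out of ten the change is 0.6 kcal/mol or less; 99 pairs can be ranked in the gas phase, and in the conductor-like model of acetonitrile the ranking is unchanged in 87, reversed in none and lost, as too close, in 12; this pair was itself counted.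

On a further pair from this class, the difference in the gas phase serves as the estimate in the conductor-like model of acetonitrile, to within 0.6 kcal/mol eight times out of ten; of the 99 ranked pairs the ranking survives in 87; for a single reaction energy the median shift is 1.0 kcal/mol, two times the difference's 0.3 kcal/mol or more; the 0.6 kcal/mol reflects how the differences scatter, not how accurate the continuum model is.

Held against that rule, this pair's difference changes by 0.1 kcal/mol, within the rule's 0.6 kcal/mol; the trifluoromethyl member stays the lower member, in the gas phase and in the conductor-like model of acetonitrile.

How often such an estimate holds was counted on some computed cases of the class; for further cases it may hold less often.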